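Start with the drawn structures. The diene `[CH2:1]=[CH:6]/[CH:2]=[CH:3]/C` carries a methyl group on C3, one end of the four-carbon chain C3, C2, C6, C1; the other end, C1, is a plain methylene. The alkene `[CH2:4]=[CH:7]C(=O)OC` carries a methyl ester group on C7, while C4 is an unsubstituted methylene end. In the product `COC(=O)[C@H:7]1[CH2:4][CH2:1][CH:6]=[CH:2][C@@H:3]1C` the methyl-bearing C3 and the ester-bearing C7 are neighbours in a six-membered ring.

Which bonds must change? C1-C4 forms and C3-C7 forms. C6-C2 rises to a double bond, and C1-C6, C2-C3 and C4-C7 each drop to a single bond. At the saddle point the reacting atoms form a ring of six atoms, in the exo shape, with the ester carbonyl group s-cis to the reacting C4-C7 double bond.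

How high would one set the barrier from the structures alone? The forecaster reasoned that the ester group lowers the empty orbital of the alkene and so speeds the addition. It thought the methyl group on the diene should help a little as well. The forecaster argued that the two substituents would end up next to each other at one of the new bonds, and that this would cost something. It expected the barrier to lie toward the upper end of the usual range for such pairs.

For the reaction energy, the forecaster reasoned that trading two pi bonds for two sigma bonds should release a great deal of energy.

A convention is needed now: what follows is electronic energy at ωB97M-V/def2-TZVP on geometries from B3LYP-D3(BJ)/def2-SVP in the gas phase wherever nothing else is named, with each barrier counted from the separated molecules. The calculation finds a barrier in electronic energy above the separated molecules at ωB97M-V/def2-TZVP//B3LYP-D3(BJ)/def2-SVP in the gas phase that comes to 16.5 kcal/mol. On the height of the saddle point, the blind forecast of 20.5 kcal/mol for the barrier in electronic energy above the separated molecules at ωB97M-V/def2-TZVP//B3LYP-D3(BJ)/def2-SVP in the gas phase lies 4.0 kcal/mol over the calculated value.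

What of the energy of the whole step? The cyclohexene is reached with a -45.5 kcal/mol reaction energy in electronic energy between the separate, relaxed molecules of the two sides at ωB97M-V/def2-TZVP//B3LYP-D3(BJ)/def2-SVP in the gas phase. The blind forecast of -40.0 kcal/mol for the reaction energy in electronic energy between the separate, relaxed molecules of the two sides at ωB97M-V/def2-TZVP//B3LYP-D3(BJ)/def2-SVP in the gas phase lies 5.5 kcal/mol over the calculated value.

What does the kind of energy do to the same saddle point? With zero-point energy the optimised structures yield a barrier in electronic energy with zero-point energy above the separated molecules at ωB97M-V/def2-TZVP//B3LYP-D3(BJ)/def2-SVP in the gas phase that comes to 18.6 kcal/mol. Next in line is a barrier in enthalpy above the separated molecules at ωB97M-V/def2-TZVP//B3LYP-D3(BJ)/def2-SVP in the gas phase that comes to 17.6 kcal/mol. The step to free energy brings a barrier in free energy (harmonic, 1 atm) above the separated molecules at ωB97M-V/def2-TZVP//B3LYP-D3(BJ)/def2-SVP in the gas phase that comes to 31.9 kcal/mol. With the other treatment of the low modes one has a barrier in free energy (low modes after Grimme, 1 atm) above the separated molecules at ωB97M-V/def2-TZVP//B3LYP-D3(BJ)/def2-SVP in the gas phase that comes to 32.3 kcal/mol.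

The standard state of a free energy names the concentration or pressure at which every species is taken, and for dissolved species the convention is one mole per litre. In that state the harmonic count has a barrier in free energy (harmonic, 1 M) above the separated molecules at ωB97M-V/def2-TZVP//B3LYP-D3(BJ)/def2-SVP in the gas phase that comes to 30.0 kcal/mol.

From where else can the count begin? The two partners form a complex on the way to the saddle point, and from it the computed path shows a barrier in electronic energy above the complex of the two partners at ωB97M-V/def2-TZVP//B3LYP-D3(BJ)/def2-SVP in the gas phase that comes to 18.3 kcal/mol. In free energy the same zero leaves a barrier in free energy (harmonic, 1 atm) above the complex of the two partners at ωB97M-V/def2-TZVP//B3LYP-D3(BJ)/def2-SVP in the gas phase that comes to 22.5 kcal/mol. At the level of the geometries, counted from the complex of the two partners the barrier in electronic energy at B3LYP-D3(BJ)/def2-SVP in the gas phase is 3.8 kcal/mol higher than counted from the separated molecules. One caution: in a basis of this size each partner borrows the other's basis functions once the two are close, which lowers the complex and the transition state by a few kcal/mol against the separated molecules (basis-set superposition).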